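`OC[C@H]1O[C@H:1]([C@@]([C@@H]1O)(O)C)n1c2c(c(ncn2)N)c(cc1)=O.c12ccccc2C([N:2]([O:8])C1=O)=O`

How high is the barrier of this step, and how long are the bonds to H1 at the transition state?

Let us begin with the drawn structures: `OC[C@H]1O[C@H:1]([C@@]([C@@H]1O)(O)C)n1c2c(c(ncn2)N)c(cc1)=O.c12ccccc2C([N:2]([O:8])C1=O)=O>>c1nc(N)c2c(n1)n([C:1]1O[C@@H]([C@@H](O)[C@]1(O)C)CO)ccc2=O.c1cccc2C(=O)[N:2]([OH:8])C(c21)=O`. The substrate holds a five-membered ring with one ring oxygen. C1 belongs to that ring and carries H1, the ring oxygen and a nitrogen of the bicyclic base. Its neighbouring ring carbon bears a methyl group and a hydroxyl group. In the phthalimide oxyl, O8 is the radical oxygen on N2, and N2 stands between two carbonyl groups. Across the arrow, C1-H1 breaks and H1-O8 forms.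

This is a hydrogen atom transfer to the phthalimide N-oxyl radical.

Before any calculation, we can follow a forecast made from the structures. The forecaster saw the structures, the bonds that change, the method and the questions, and no number. The forecaster reasoned that lone pairs on the ring oxygen and the ring nitrogen should stabilise the developing radical at C1 and weaken C1-H1. It thought that the nitrogen would donate less because its lone pair should be partly delocalised into the base. The neighbouring hydroxyl group should withdraw slightly and work mildly against an electrophilic oxyl radical. The forecaster judged the bond formed at O8 to be fairly weak and concluded that the step should lie close to thermoneutral. Favourable polar character at the saddle point should lower the barrier somewhat. From these arguments the forecaster inferred a figure for the barrier. The forecaster reasoned that a step near thermoneutral should have a nearly central transition state. It expected C1-H1 to stretch beyond H1-O8 because a bond from carbon to hydrogen should be intrinsically longer than one from oxygen to hydrogen.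

Now we can turn to the calculation.

The neural network potential OrbMol v2 supplied energies and geometries. The potential stands in for ωB97M-V with def2-TZVPD. A small network taught on like steps at the potential's target DFT level adjusted the electronic energies and left the geometries unchanged.

Throughout, the zero is the partners' complex, in gas-phase free energy (1 atm, 298 K, low modes after Grimme).

For the step as drawn, the calculation arrives at a barrier of 15.3 kcal/mol. The start is one located arrangement of the partners, in one conformer, which need not be the lowest.

The blind guess of 14.0 kcal/mol for the barrier lies 1.3 kcal/mol under the calculated value.

Next comes the geometry, beginning inside the radical partner. The optimised structures have N2-O8 of length 1.25 Å at the path's start, N2-O8 at 1.32 Å in the transition structure and N2-O8 at 1.36 Å at the path's product end.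

At the carbon side of the transfer, the calculation places C1-H1 at 1.09 Å at the start of the path and C1-H1 at 1.31 Å at the saddle point.

The forecast of 1.30 Å for C1-H1 is 0.01 Å shorter than the calculated value.

On the oxygen side, the computed structures show H1-O8 measuring 0.99 Å at the end of the path and H1-O8 at 1.24 Å at the transition state.

The forecast of 1.22 Å for H1-O8 is 0.02 Å shorter than the calculated value. A hydrogen bond that is not drawn joins the former H1 to a hydroxyl oxygen (two bonds from C1) at the end. Not drawn is a hydrogen bond at the transition state and at the end, from a hydroxyl hydrogen that stays on its atom to a carbonyl oxygen (two bonds from N2). Thermal terms come from the potential without the correction.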